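`COC(=O)[C:2]1=[C:10](C(F)(F)F)[N:4](C)[C:9](=[O:5])[C:6]1=O>>COC(=O)[C:2](/[C:10](C(F)(F)F)=[N:4]/C)=[C:6]=O.[C-:9]#[O+:5]`

`COC(=O)[C:2]1=[C:10](COC(C)=O)[N:4](C)[C:9](=[O:5])[C:6]1=[O:3]>>COC(=O)[C:2](/[C:10](COC(C)=O)=[N:4]/C)=[C:6]=[O:3].[C-:9]#[O+:5]`

As drawn, from left to right, either reaction is a loss of carbon monoxide from a pyrrole-2,3-dione to an imidoylketene.

Same in both: the reactant is a five-membered ring holding one nitrogen and two adjacent carbonyl groups. Going round it, N4 carries a methyl group, C9 is a carbonyl carbon double-bonded to O5, C6 is the neighbouring ketone carbon, and C2 carries the methyl ester. C2 and C10 share the ring's carbon-carbon double bond.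

Two bonds break, N4-C9 and C9-C6. Both belong to C9, so C9 leaves the ring with O5 as carbon monoxide, and what remains of the ring is an open chain. N4-C10 rises to a double bond, which makes an imine with the methyl group still on N4. C2-C10 drops to a single bond. C6-C2 rises to a double bond, and C6, still carrying its oxygen, becomes the ketene carbon. C9-O5 rises to a triple bond.

The one change is the group on C10. The trifluoromethyl member has a carbon bearing three fluorines there; the acetoxymethyl member has a methylene carbon linked through oxygen to an acetyl group. C10 is in neither breaking bond, but it is directly bonded to N4, which loses its bond to C9, and it is an end of both N4-C10 and C2-C10. Each member gives two products: carbon monoxide and an imidoylketene that keeps the group on C10.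

Either member's barrier starts from the reactant at its lowest located minimum; each structure is optimised at B3LYP-D3(BJ)/def2-SVP, and the harmonic frequencies are computed on it at the same level; at 1.0 kcal/mol or less a gap counts as too close to call; the level and the medium stay the same throughout: B3LYP-D3(BJ)/def2-SVP, in the gas phase; zero-point-corrected means that the zero-point energy of the harmonic vibrations is added to the electronic energy.

In electronic energy the calculation gives 43.3 kcal/mol for the trifluoromethyl member and 45.2 kcal/mol for the acetoxymethyl member: the two lie 1.9 kcal/mol apart, and the trifluoromethyl member has the lower barrier.

The trifluoromethyl member comes to a barrier of 40.1 kcal/mol in the zero-point-corrected energy, the acetoxymethyl member to one of 41.9 kcal/mol; the gap is 1.8 kcal/mol, and the lower barrier is the trifluoromethyl member's.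

From electronic energy to the zero-point-corrected energy the trifluoromethyl member's barrier moves by -3.2 kcal/mol and the acetoxymethyl member's by -3.3 kcal/mol; taken as the acetoxymethyl member's barrier less the trifluoromethyl member's, the gap is +1.9 kcal/mol in electronic energy and +1.8 kcal/mol in the zero-point-corrected energy, a move of 0.1 kcal/mol.

Over 202 counted pairs, made of 139 reactions of this class, barriers move by 3.4 kcal/mol in the median, gaps by 0.1 kcal/mol, each taken without its sign; in eight of ten pairs the gap moves by 0.2 kcal/mol at most; the order that is called in electronic energy, in 139 pairs, stands in the zero-point-corrected energy in 138, is turned round in none and is too close to call in 1; the count holds this pair too.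

Where a further pair of the class comes in, what the gap is in electronic energy serves as the estimate in the zero-point-corrected energy, and 0.2 kcal/mol is what eight of ten keep within; a barrier by itself moves by 3.4 kcal/mol in the median, at least twice as far as a gap (0.1 kcal/mol); these numbers leave aside how near the harmonic treatment comes to the truth.

Worked on this pair: a move of 0.1 kcal/mol, within the 0.2 kcal/mol that eight of ten keep; the order of the two holds, with the trifluoromethyl member the lower in electronic energy as in the zero-point-corrected energy.

How often such an estimate holds was counted on some computed cases of the class; for further cases it may hold less often.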